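The bonds to be made and broken come first, and the drawing names them: `C[C:3]1(C)[S:8][CH:6]=[CH:9][CH:1]=[C:4]1C1CCC1>>C[C:3](C)=[C:4](C1CCC1)/[CH:1]=[CH:9]\[CH:6]=[S:8]`.

The step drawn here, read from left to right, is a six-electron ring opening of a 2H-thiopyran, in which the bond from sulfur to the saturated ring carbon breaks, to an open-chain thiocarbonyl compound with a cis middle double bond.

S8-C3 is the one bond that breaks, and no two atoms that stand apart in the reactant are joined in the product. The reactant is a six-membered ring of five carbons and one sulfur. C3 is its saturated carbon and carries two methyl groups. Next to it, C4 carries a cyclobutyl group and is drawn double to C1. C1, C9 and C6 each carry one hydrogen. The product is an open chain that starts at C3, runs through C4, C1, C9 and C6, and ends at S8. S8-C6 rises to a double bond, and S8 is the sulfur of the thiocarbonyl group at the chain end, with C6 as its carbon. C3-C4 rises to a double bond, with the two methyl groups on its C3 end and the cyclobutyl group on its C4 end. C1-C9 rises to a double bond. C4-C1 drops to a single bond. C9-C6 drops to a single bond.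

The geometries, the harmonic frequencies and the energies all come from one level, B3LYP-D3(BJ)/def2-SVP in the gas phase; each reaction energy is the difference between the reactant and the product, each at its lowest located minimum: what the product side has, less what the reactant side has; throughout this class one molecule becomes another; 298.15 K, every species an ideal gas at 1 atm. For this step the calculation gives a reaction energy of 17.8 kcal/mol in electronic energy and of 14.0 kcal/mol in free energy: its correction is -3.8 kcal/mol. This correction is made of -0.3 kcal/mol in zero-point energy and thermal enthalpy and -3.5 kcal/mol in the entropy term. Class aside, over 14,077 computed steps in which one molecule becomes another, none larger than 26 non-hydrogen atoms, the middle one of the corrections is 0.0 kcal/mol; four in five stay between -1.7 kcal/mol and +2.8 kcal/mol; without a class to go by, the estimate is the electronic reaction energy itself, give or take 2.8 kcal/mol. Within the class, over 290 counted steps, the correction has its median at -2.8 kcal/mol; -3.5 kcal/mol to -2.0 kcal/mol holds four of five; this step's own correction lies under that range. The class's rule gives a further step's reaction energy in free energy as its electronic reaction energy less 2.8 kcal/mol, give or take 0.8 kcal/mol, that range's farthest reach from its median; neither margin says how accurate a reaction energy is at this level: each measures the spread of the correction. This step by the coarser rule: 17.8 kcal/mol unchanged, against 14.0 kcal/mol from the calculation, a gap of 3.8 kcal/mol, outside that rule's margin of 2.8 kcal/mol. With the class known, 17.8 kcal/mol less 2.8 kcal/mol comes to 15.0 kcal/mol, which leaves 1.0 kcal/mol to the computed 14.0 kcal/mol, outside the class's margin of 0.8 kcal/mol; of the two the class's rule lands nearer.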